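A: Take `Cl[C:7]1=[CH:3][C@@H:5](c2ccccc2)[N:8]=[N:6][CH2:1]1>>Cl[C:7](/[CH:3]=[CH:5]/c1ccccc1)=[CH2:1].[N:8]#[N:6]`. On the left, C5 carries the phenyl group and is bonded to N8. C1 is a methylene end bonded to N6, and C7 carries the chlorine and is bonded to C1.

B: And the ring?

A: It has six members, and two of them are nitrogen atoms joined by a double bond.

B: Which bonds must change?

A: C5-N8 breaks and C1-N6 breaks, and the two nitrogen atoms leave as dinitrogen. C5-C3 rises to a double bond, C7-C1 rises to a double bond, and C3-C7 drops to a single bond.

B: What is the step called?

A: As drawn, from left to right, this step is a retro-Diels-Alder loss of dinitrogen from a 3,6-dihydropyridazine to a diene.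

B: What would one expect from the structures alone?

A: The forecaster reasoned that both carbon-nitrogen bonds must stretch at the saddle point. It expected the triple bond to pay off only at the end. The phenyl group on C5 should spread radical-like or allylic character into its ring. The chlorine on C7 should play a minor part, and the methylene carbon C1 should offer no help. The opening ring should give the barrier little relief.

B: And the overall energy?

A: The forecaster expected the products to lie below the reactant. It reasoned that the triple bond of dinitrogen and the conjugated diene would be a large gain. It thought that only two carbon-nitrogen single bonds and the loss of a ring would stand against that.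

B: Then to the numbers. What is the convention?

A: For what comes next, unless something else is named, an energy here is an electronic energy at ωB97M-V/def2-TZVP on geometries from B3LYP-D3(BJ)/def2-SVP in the gas phase, and a barrier is counted from the reactant at its lowest located minimum.

B: How high is the saddle point?

A: The calculation finds a barrier in electronic energy above the reactant at its lowest located minimum at ωB97M-V/def2-TZVP//B3LYP-D3(BJ)/def2-SVP in the gas phase that comes to 10.2 kcal/mol. As to that height, the blind forecast of 34.0 kcal/mol for the barrier in electronic energy above the reactant at its lowest located minimum at ωB97M-V/def2-TZVP//B3LYP-D3(BJ)/def2-SVP in the gas phase was 23.8 kcal/mol too high.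

B: What is zero-point energy, in one line?

A: It is the vibrational energy a molecule keeps even at absolute zero. Including it, the step has a barrier in electronic energy with zero-point energy above the reactant at its lowest located minimum at ωB97M-V/def2-TZVP//B3LYP-D3(BJ)/def2-SVP in the gas phase that comes to 8.2 kcal/mol.

B: Enthalpy?

A: That kind of energy gives a barrier in enthalpy above the reactant at its lowest located minimum at ωB97M-V/def2-TZVP//B3LYP-D3(BJ)/def2-SVP in the gas phase that comes to 8.4 kcal/mol.

B: Free energy?

A: The harmonic treatment gives a barrier in free energy (harmonic, 1 atm) above the reactant at its lowest located minimum at ωB97M-V/def2-TZVP//B3LYP-D3(BJ)/def2-SVP in the gas phase that comes to 8.2 kcal/mol. Changing the standard state gives a barrier in free energy (harmonic, 1 M) above the reactant at its lowest located minimum at ωB97M-V/def2-TZVP//B3LYP-D3(BJ)/def2-SVP in the gas phase that comes to 8.2 kcal/mol.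

B: And the low modes?

A: Treated after Grimme, they give a barrier in free energy (low modes after Grimme, 1 atm) above the reactant at its lowest located minimum at ωB97M-V/def2-TZVP//B3LYP-D3(BJ)/def2-SVP in the gas phase that comes to 8.1 kcal/mol. The other standard state gives a barrier in free energy (low modes after Grimme, 1 M) above the reactant at its lowest located minimum at ωB97M-V/def2-TZVP//B3LYP-D3(BJ)/def2-SVP in the gas phase that comes to 8.1 kcal/mol.

B: Where does the step lead?

A: The path ends with a reaction energy of -40.2 kcal/mol in electronic energy between the minima at the two ends of the path at ωB97M-V/def2-TZVP//B3LYP-D3(BJ)/def2-SVP in the gas phase. The same path shows a reaction energy of -37.8 kcal/mol in electronic energy between the minima at the two ends of the path at B3LYP-D3(BJ)/def2-SVP in the gas phase. The two sides give a reaction energy of -40.8 kcal/mol in electronic energy between the separate, relaxed molecules of the two sides at ωB97M-V/def2-TZVP//B3LYP-D3(BJ)/def2-SVP in the gas phase. The blind forecast of -42.0 kcal/mol for the reaction energy in electronic energy between the separate, relaxed molecules of the two sides at ωB97M-V/def2-TZVP//B3LYP-D3(BJ)/def2-SVP in the gas phase was 1.2 kcal/mol too low, which counts as a hit.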